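The forecaster thought first of a four-centred fragmentation: it pictured a hydroxyl oxygen swinging from one carbon to another while a carbon-carbon single bond gives. Before going through that reasoning, I want the structures down for myself.

The reactant is `C=[C:1]([OH:9])[CH:8](C)[C:7](=C)O`. C8 is the saturated carbon in the middle; it bears a methyl group and is bonded to both C1 and C7. C1 bears the hydroxyl oxygen O9 and a terminal methylene. C7 bears a hydroxyl group of its own and a terminal methylene too. The products are `C=[C:1]=[CH:8]C` and `C=[C:7](O)[OH:9]`. Setting the two sides next to each other: C7-O9 forms, C8-C7 breaks, C1-O9 breaks, and C8-C1 rises to a double bond. The four reacting atoms O9, C1, C8 and C7 make a ring of four at the saddle point.

Now the forecast. The forecaster reasoned that a ring of four atoms would compress the angles badly, and that orbital overlap around such a cycle would be poor. It reasoned that the barrier should therefore resemble those of thermal four-centred eliminations. The forecaster thought the hydroxyl group on C7 might help somewhat by stabilising positive character there, and it thought that the methyl group on C8 would change little. On the position of the transition state, the forecaster argued that an allene and a doubly hydroxylated alkene would be bought at the cost of a carbon-carbon single bond and two enols. It concluded that the transition state should therefore be late. The forecaster expected the forming C7-O9 bond to be fairly short there, and it expected the breaking C8-C7 bond to be considerably stretched.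

Next, geometry. For the three forming and breaking bonds the calculation gives C7-O9 at 1.55 Å and C8-C7 at 1.68 Å and C1-O9 at 1.88 Å at the transition state.

A note to myself on what the next numbers mean: the charges are IAO charges and the bond orders are of Wiberg's kind, in the IAO basis, at B3LYP-D3(BJ)/def2-SVP on the data set's geometries. The calculation gives C7-O9 with a bond order of 0.70 at the transition state, C8-C7 with a bond order of 0.73 and C1-O9 with a bond order of 0.43. The fourth bond of the ring comes out as C8-C1 with a bond order of 1.15. On how far each has come: C7-O9 stands at 65% of its change in bond order, and C8-C7 stands at 26% of its change in bond order. For the other carbon-oxygen bond, C1-O9 stands at 59% of its change in bond order. Averaged, the three forming and breaking bonds have made 50% of their change in bond order on average. Comparing the carbon-carbon bond with each of the others: C7-O9 is further along than C8-C7 at the transition state, and at the transition state, C1-O9 is further along than C8-C7. The charges around the ring, as the calculation gives them, are C7 with a charge of 0.39 e at the transition state, C8 with a charge of -0.16 e and C1 with a charge of 0.19 e. The migrating oxygen appears as O9 with a charge of -0.46 e.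

Then the energies, with the convention written down once: unless something else is named, an energy here is an electronic energy at B3LYP-D3/TZVP in the gas phase, and a barrier is counted from the reactant as the data set optimised it on its own. The RGD1 data set gives the energies, at B3LYP-D3/TZVP; ours, on the set's geometries, are the bond orders and charges, at B3LYP-D3(BJ)/def2-SVP; the set assigned the saddle point to this reaction with a trained classifier, and it reports no path followed from it at a DFT level. For the forward direction the calculation gives a barrier of 94.3 kcal/mol in electronic energy at B3LYP-D3/TZVP in the gas phase (above the reactant as the data set optimised it on its own). Between the two sides it gives a reaction energy of 36.8 kcal/mol in electronic energy at B3LYP-D3/TZVP in the gas phase (between the molecules of the two sides, each as the data set optimised it on its own). For the way back it gives a reverse barrier in electronic energy at B3LYP-D3/TZVP in the gas phase (above the separate products, each as the data set optimised it on its own) that comes to 57.6 kcal/mol.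

Now the verdicts, item by item. On the barrier: the blind forecast of 55.0 kcal/mol for the barrier in electronic energy at B3LYP-D3/TZVP in the gas phase (above the reactant as the data set optimised it on its own) lies 39.3 kcal/mol under the calculated value. On the position of the transition state: the blind forecast that the transition state would be late does not hold: the transition state is central. On the forming bond: the blind forecast of 1.90 Å for C7-O9 at the transition state is 0.35 Å longer than the calculated value. On the breaking carbon-carbon bond: the forecast of 2.15 Å for C8-C7 is 0.47 Å longer than the calculated value.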